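Take the drawn step as a whole: `[Rh+2:5]<-1<-2<-3<-4(<-[cH]5[cH-]1[cH]4[cH]2[cH]35)([O:4]C(C(C)(C)C)=[O:1])<-[n:2]1c(cccc1)-c1[cH:3]cc(-c2csc(n2)Nc2ccc(C)cn2)s1>>[Rh+2:5]<-1<-2<-3<-4<-5(<-[cH-]6[cH]1[cH]4[cH]2[cH]63)([c:3]1c(-c2cccc[n:2]52)sc(c1)-c1csc(Nc2ncc(C)cc2)n1)<-[O:4]=C([OH:1])C(C)(C)C`. Begin at the far end of the start, at the methyl group on a pyridine ring. An amino nitrogen links that ring to a thiazole, the thiazole sits on a thiophene, and the thiophene carries another pyridine ring, whose nitrogen N2 sits on Rh5. There your walk ends.

What kind of step is this? In kind, the step is a metalation of an aromatic carbon by rhodium, with the proton passed to a bound carboxylate. What else sits on the metal? At the start Rh5 holds cyclopentadienyl and pivalate. And where do the shapes and energies you are about to read come from? The energies and coordinates rest on a neural network potential named OrbMol v2. Which atoms move? As drawn, Rh5-C3 and H3-O1 form, and C3-H3 breaks. Find C3 on the thiophene, beside the carbon that carries the pyridine ring. Find O1 on the carboxylate carbon, which also holds O4 and a tert-butyl group. At the finish the carboxylic acid remains on the metal through O4.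

What does the drawing leave open? Does C3 already touch the metal? The drawing leaves it out, but at the start C3 is in contact with Rh5. Which form of the carboxylate counts as the start? The start is the form with one carboxylate arm free, and the cost of reaching it from the chelate is not counted. What charge does the whole carry? The system is a cation with one charge, computed without a counterion.

Now follow the atoms, with the metal and carbon in view. Rh5-C3 goes from 2.46 Å at the outset to 2.18 Å at the top and to 2.02 Å at the finish. Turn next to the hydrogen. C3-H3 is 1.08 Å at the outset and 1.29 Å at the top. H3-O1 passes from 1.36 Å at the top to 0.98 Å at the finish. How does it travel at the top? The angle C3-H3-O1 measures 170° at the top. And the frame around the metal? Rh5-N2 keeps the value 2.09 Å from start to end. Rh5-O4 is 2.03 Å at the outset, 2.06 Å at the top and 2.13 Å at the finish. The angle N2-Rh5-C3 is 78° at the top and 79° at the finish. The angle O4-Rh5-C3 is 100° at the top.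

Now turn to the energies. OrbMol v2 imitates ωB97M-V/def2-TZVPD; a small network taught at this level on similar steps corrected the electronic energies. Zero-point energy is left out of the electronic energies, while a hydrogen moves in this step. Barriers start from the starting minimum, in gas-phase electronic energy. The step asks for a climb of 8.9 kcal/mol to the saddle point. A single starting conformer underlies the barrier. The step ends 10.8 kcal/mol below its start. The profile also holds a return barrier of 19.7 kcal/mol. What lies outside this walk? Only this step of the cycle was computed.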